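Look at what sits on the reacting atoms in `CC(=O)/[CH:2]=[CH:5]/[CH:4]=[CH2:7].C/[N:9]=[CH:1]/C1CC1>>CC(=O)[C@@H:2]1[CH:5]=[CH:4][CH2:7][N:9](C)[C@@H:1]1C1CC1`. C2 carries the acetyl group, C1 carries a cyclopropyl ring, N9 carries a methyl group, and C7 is a bare methylene end.

As drawn, from left to right, this step is a hetero-Diels-Alder reaction of a diene with a heterodienophile.

You can read the bond changes straight off the drawing. The new bonds are C2-C1 and C7-N9. C5-C4 rises to a double bond, while C2-C5, C4-C7 and C1-N9 each drop to a single bond.

What barrier would you expect from the structures alone? The forecaster reasoned that the acetyl group withdrew electron density from the diene. It judged the imine to be a roughly neutral partner with no activating group. A weak electronic match should then give a barrier on the high side. The forecaster thought the lone pair on nitrogen would keep it from being extreme.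

And what about the energy of the whole step? The forecaster reasoned that trading two pi bonds for two sigma bonds would be strongly downhill. It expected the lost conjugation between the acetyl group and the diene to take some of that back. The cyclopropyl and methyl groups should take away a further share.

Now you need a convention for the numbers. Unless the sentence names something else, read every energy as electronic energy at ωB97M-V/def2-TZVP on geometries from B3LYP-D3(BJ)/def2-SVP in the gas phase and every barrier as measured from the separated molecules.

The transition state here is endo, with the acetyl carbonyl group s-cis to the reacting double bond beside it, and its reacting atoms form a ring of six atoms. For this saddle point the calculation finds a 22.1 kcal/mol barrier above the separated molecules, in electronic energy at ωB97M-V/def2-TZVP//B3LYP-D3(BJ)/def2-SVP in the gas phase.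

The blind forecast of 26.0 kcal/mol for the barrier in electronic energy above the separated molecules at ωB97M-V/def2-TZVP//B3LYP-D3(BJ)/def2-SVP in the gas phase was 3.9 kcal/mol too high.

Does that number stay put when you change the level of theory? Keep the geometries and compare.

With the saddle point and the minima on both sides kept as optimised at B3LYP-D3(BJ)/def2-SVP, the barrier in electronic energy above the separated molecules in the gas phase comes to 15.9 kcal/mol at B3LYP-D3(BJ)/def2-SVP, 16.5 kcal/mol at B3LYP-D3(BJ)/6-31G(d), 19.4 kcal/mol at M06-2X/6-311+G(d,p) and 22.1 kcal/mol at ωB97M-V/def2-TZVP.

Now take the level of the geometry as your yardstick.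

With B3LYP-D3(BJ)/def2-SVP as the reference, B3LYP-D3(BJ)/6-31G(d)//B3LYP-D3(BJ)/def2-SVP moves the barrier, counted from the separated molecules, by no more than 0.6 kcal/mol, in electronic energy in the gas phase: the two values count as about the same.

With B3LYP-D3(BJ)/def2-SVP as the reference, M06-2X/6-311+G(d,p)//B3LYP-D3(BJ)/def2-SVP gives a barrier, counted from the separated molecules, that is 3.5 kcal/mol higher, in electronic energy in the gas phase.

Where does the step lead? The path ends with a reaction energy of -21.0 kcal/mol between the minima at the two ends of the path, in electronic energy at ωB97M-V/def2-TZVP//B3LYP-D3(BJ)/def2-SVP in the gas phase. The same path has a reaction energy of -18.5 kcal/mol between the minima at the two ends of the path, in electronic energy at B3LYP-D3(BJ)/def2-SVP in the gas phase. The two sides show a reaction energy of -28.4 kcal/mol between the separate, relaxed molecules of the two sides, in electronic energy at ωB97M-V/def2-TZVP//B3LYP-D3(BJ)/def2-SVP in the gas phase.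

The blind forecast of -27.0 kcal/mol for the reaction energy in electronic energy between the separate, relaxed molecules of the two sides at ωB97M-V/def2-TZVP//B3LYP-D3(BJ)/def2-SVP in the gas phase was 1.4 kcal/mol too high, which counts as a hit.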